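In the step `C/[CH:2]=[CH:9]\[O:4][B:6](C)C.[CH2:7]=[O:3]>>C[C@@H:2]([CH:9]=[O:4])[CH2:7][O:3][B:6](C)C`, C2 bears a methyl group and a hydrogen, C9 a hydrogen, C7 two hydrogens, and B6 two methyl groups. The step drawn here, read from left to right, is an aldol addition of a boron enolate to an aldehyde over a ring of six in which boron passes from the enolate's oxygen to the aldehyde's. On the left stand two molecules. The enolate has O4 on C9 and B6 on O4; the second molecule is formaldehyde, made up of C7, O3 and the two hydrogens on C7. On the right stands one open-chain molecule, an aldehyde whose aldehyde group is C9 with O4. Two bonds are new there, C2-C7 and B6-O3, and O4-B6 is gone. C2-C9 drops to a single bond, C9-O4 rises to a double bond, and O3-C7 drops to a single bond. In the product, C2 carries four different groups and is drawn with one configuration, and O3 links C7 to the dimethylboron group. A reaction energy is the difference between the separate, relaxed molecules of the two sides; the comparison is of electronic energies in the gas phase; the geometries come from B3LYP-D3(BJ)/def2-SVP and stay the same at both levels. For this step the calculation gives a reaction energy of -26.4 kcal/mol at B3LYP/def2-SVP and of -31.3 kcal/mol at B3LYP-D3(BJ)/def2-SVP; that is a shift of -4.9 kcal/mol. Within the class, over 54 counted steps, the median shift is -5.6 kcal/mol, with eight of ten between -7.0 kcal/mol and -2.9 kcal/mol; this step, one of those counted, lies inside that span. On a further step of the class, the reaction energy at B3LYP-D3(BJ)/def2-SVP is estimated as the one at B3LYP/def2-SVP less 5.6 kcal/mol, allowing 2.7 kcal/mol (how far the span above reaches from its median); it is the shift's spread that the margin measures: how near either level comes to the true value is another matter. Worked on this step, -26.4 kcal/mol less 5.6 kcal/mol makes -32.0 kcal/mol, where B3LYP-D3(BJ)/def2-SVP gives -31.3 kcal/mol; 0.7 kcal/mol apart, inside the margin.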